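What sits on and next to the reacting atoms? The step as drawn is `c1ccc(O[C@@H:7]([CH:8]=[CH2:1])[O:5][C:6]#[N:9])cc1>>c1ccc(O/[CH:7]=[CH:8]\[CH2:1][N:9]=[C:6]=[O:5])cc1`. C7 is a stereocentre that carries one hydrogen, a phenoxy group, the oxygen O5 and the vinyl group, whose inner carbon is C8 and whose terminal methylene is C1. O5 belongs to the cyanate group: it is bonded to C6, and C6 bears N9 through a triple bond. N9 is the terminal atom of that group and carries nothing else. The phenyl ring stands on the oxygen of the phenoxy group, outside the six labelled atoms.

As drawn, from left to right, this step is a [3,3]-sigmatropic rearrangement of an allylic cyanate or thiocyanate to an isocyanate or isothiocyanate.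

Which bonds are made and broken between these atoms? One bond forms, N9-C1, and one breaks, O5-C7. The new bond joins the nitrogen end of the cyanate group to the methylene end of the vinyl group, and the broken one parts O5 from C7. At the saddle point, O5, C6, N9, C1, C8 and C7 form a ring of six atoms.

What becomes of the other bonds in that chain of atoms? C6-O5 rises to a double bond, and N9-C6 drops to a double bond. C7-C8 rises to a double bond, and C8-C1 drops to a single bond.

What is new in the product? In `[O:5]=[C:6]=[N:9][CH2:1]/[CH:8]=[CH:7]\Oc1ccccc1`, an isocyanate, N9 now stands on the methylene C1, and the phenoxy group stands on a Z double bond at C7, with no stereocentre left.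

Both barriers are electronic energies in the gas phase, counted from the reactant at its lowest located minimum, on geometries from B3LYP-D3(BJ)/def2-SVP. This step's barrier is 9.9 kcal/mol at B3LYP-D3(BJ)/def2-SVP and 14.9 kcal/mol at ωB97M-V/def2-TZVP: it moves by +5.0 kcal/mol. Its class, 165 steps computed alike, has a median of +5.1 kcal/mol for that change, with eight of ten from +4.1 kcal/mol to +6.9 kcal/mol: this step lies inside that span. The barrier at B3LYP-D3(BJ)/def2-SVP with the class's median added came within 1.8 kcal/mol of the barrier at ωB97M-V/def2-TZVP in eight of ten or more of these steps: allow for as much on a next step of the class. Held against this step: the sum, 15.0 kcal/mol, lies 0.1 kcal/mol from the barrier at ωB97M-V/def2-TZVP, 14.9 kcal/mol: inside the allowance.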